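In `Cl[C:1]([CH:9]=[CH2:7])=[CH2:3].Fc1cc(F)cc(C[CH:5]=[O:8])c1>>Fc1cc(F)cc(C[C@@H:5]2[CH2:7][CH:9]=[C:1](Cl)[CH2:3][O:8]2)c1`, the chlorine stands on C1, an inner carbon of the diene. C3 is the methylene end attached to C1, and C7 is the methylene end attached to C9. In the aldehyde, C5 carries one hydrogen, the carbonyl oxygen O8 and a methylene group, and that methylene group links C5 to a phenyl ring with two fluorines. As drawn, from left to right, this step is a hetero-Diels-Alder reaction of a diene with a heterodienophile. Two bonds form, C7-C5 and C3-O8. C5-O8 drops to a single bond, as do C1-C3 and C7-C9, while C9-C1 rises to a double bond. The product `Fc1cc(F)cc(C[C@@H:5]2[CH2:7][CH:9]=[C:1](Cl)[CH2:3][O:8]2)c1` therefore holds a six-membered ring of O8, C3, C1, C9, C7 and C5, with the chlorine on C1 and the arylmethyl group on C5.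

The saddle point and the minima on both sides were optimised at B3LYP-D3(BJ)/def2-SVP in gas phase, and every other level here is a single point on those geometries. The optimised saddle point is endo, and its reacting atoms form a ring of six atoms. How high is the barrier of this step, what reaction energy stands beside it, and how far do these numbers differ from level to level? The level is B3LYP-D3(BJ)/def2-SVP in the gas phase, the energies are given in electronic energy and a barrier is counted from the separated molecules, unless something else is named. For the geometry's own level, the calculation gives a barrier of 17.4 kcal/mol at B3LYP-D3(BJ)/def2-SVP in the gas phase, in electronic energy, above the separated molecules. The same level yields a reaction energy of -29.5 kcal/mol at B3LYP-D3(BJ)/def2-SVP in the gas phase, in electronic energy, between the separate, relaxed molecules of the two sides.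

The next single point keeps the basis set of the geometry's own level. It yields a barrier of 29.4 kcal/mol at B3LYP/def2-SVP//B3LYP-D3(BJ)/def2-SVP in the gas phase, in electronic energy, above the separated molecules, and beside it stands a reaction energy of -23.5 kcal/mol at B3LYP/def2-SVP//B3LYP-D3(BJ)/def2-SVP in the gas phase, in electronic energy, between the separate, relaxed molecules of the two sides. From B3LYP-D3(BJ)/def2-SVP to B3LYP/def2-SVP//B3LYP-D3(BJ)/def2-SVP the barrier, counted from the separated molecules, rises by 12.0 kcal/mol; both barriers are in electronic energy in the gas phase.

Two further levels share one functional and differ in basis set. The first of them returns a barrier of 22.6 kcal/mol at M06-2X/6-311+G(d,p)//B3LYP-D3(BJ)/def2-SVP in the gas phase, in electronic energy, above the separated molecules, together with a reaction energy of -31.3 kcal/mol at M06-2X/6-311+G(d,p)//B3LYP-D3(BJ)/def2-SVP in the gas phase, in electronic energy, between the separate, relaxed molecules of the two sides. From B3LYP-D3(BJ)/def2-SVP to M06-2X/6-311+G(d,p)//B3LYP-D3(BJ)/def2-SVP the barrier, counted from the separated molecules, rises by 5.2 kcal/mol; both barriers are in electronic energy in the gas phase. The second returns a barrier of 24.8 kcal/mol at M06-2X/def2-TZVP//B3LYP-D3(BJ)/def2-SVP in the gas phase, in electronic energy, above the separated molecules, together with a reaction energy of -30.4 kcal/mol at M06-2X/def2-TZVP//B3LYP-D3(BJ)/def2-SVP in the gas phase, in electronic energy, between the separate, relaxed molecules of the two sides. From B3LYP-D3(BJ)/def2-SVP to M06-2X/def2-TZVP//B3LYP-D3(BJ)/def2-SVP the barrier, counted from the separated molecules, rises by 7.4 kcal/mol; both barriers are in electronic energy in the gas phase.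

One more functional remains, in a basis set already met. This single point yields a barrier of 23.6 kcal/mol at ωB97X-D/6-311+G(d,p)//B3LYP-D3(BJ)/def2-SVP in the gas phase, in electronic energy, above the separated molecules, and beside it stands a reaction energy of -29.9 kcal/mol at ωB97X-D/6-311+G(d,p)//B3LYP-D3(BJ)/def2-SVP in the gas phase, in electronic energy, between the separate, relaxed molecules of the two sides. From B3LYP-D3(BJ)/def2-SVP to ωB97X-D/6-311+G(d,p)//B3LYP-D3(BJ)/def2-SVP the barrier, counted from the separated molecules, rises by 6.2 kcal/mol; both barriers are in electronic energy in the gas phase.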